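Start with the groups that sit on the reacting atoms in `C/[N+:3]([CH2-:6])=[CH:8]\C#N.C[CH:2]=[CH2:4]>>C[N:3]1[CH2:6][CH2:4][C@H:2](C)[C@H:8]1C#N`. In the left-hand molecule, N3 carries a methyl group and the formal positive charge, C6 is a methylene end with the formal negative charge, and C8 carries one hydrogen and a cyano group. The step drawn here, read from left to right, is a 1,3-dipolar cycloaddition of an azomethine ylide to an alkene.

Which molecule is which? The ylide is `[CH2-:6]/[N+:3](C)=[CH:8]/C#N`, and the atoms you need to watch in it are C6 and C8, the two carbons attached to N3. The alkene is propene, `[CH2:4]=[CH:2]C`. Its C2 carries one hydrogen and the methyl group, its C4 is the unsubstituted methylene end, and a double bond joins the two.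

What does the drawing ask of these atoms? Two bonds form, and each joins one molecule to the other. C8-C2 forms between the carbon with the cyano group and the carbon with the methyl group. C6-C4 forms between the two methylene ends. C2-C4 drops to a single bond.

And what is new in the product, `C[C@H:2]1[CH2:4][CH2:6][N:3](C)[C@@H:8]1C#N`? You now have a saturated ring of five atoms, a pyrrolidine, and it carries no formal charges. N3 bears its methyl group and three single bonds. C2 bears the methyl group and one hydrogen, C8 bears the cyano group and one hydrogen, and both are stereocentres as drawn. C6 and C4 are now methylene groups of the ring.

Barriers from the complex of the two partners, in electronic energy, in the gas phase, on geometries optimised at B3LYP-D3(BJ)/def2-SVP. The two molecules first bind to a complex that lies 4.7 kcal/mol below them at M06-2X/def2-TZVP; from the separated molecules the saddle point stands at 2.6 kcal/mol: the barriers here count from the complex, where the climb starts. From M06-2X/def2-TZVP to ωB97M-V/def2-TZVP this step's barrier goes from 7.3 kcal/mol to 7.1 kcal/mol: by -0.2 kcal/mol. For that change the class's median is -0.3 kcal/mol over 308 steps computed alike; eight of ten lie between -0.6 kcal/mol and +0.2 kcal/mol; this step lies inside that span. A small median move, -0.3 kcal/mol: what counts on a next step of this class computed alike is the allowance, 0.5 kcal/mol around the barrier at M06-2X/def2-TZVP with the median added: it held in eight of ten or more of these steps. For this step the sum is 7.0 kcal/mol and the barrier at ωB97M-V/def2-TZVP 7.1 kcal/mol: 0.1 kcal/mol apart, within the allowance; with nothing added the two barriers lie 0.2 kcal/mol apart; this step is itself among the 308 steps counted.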